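Faced with `c1(C(=O)NCCCCN2CCN(c3cccc4c3[nH:8][c:1]([nH]4)=[O:4])CC2)cc2ccccc2cc1.[OH2:7]>>c1c(cc2ccccc2c1)C(=O)NCCCCN1CCN(c2cccc3[nH][c:1]([OH:4])[n:8]c32)CC1.[OH2:7]`, the forecaster pictured the water as a bridge between O4 and N8.

As drawn, the step is a proton shift from a nitrogen to the oxygen of the carbonyl group beside it, with water carrying the proton.

What can the drawing alone tell? On the left, C1 carries O4 as a carbonyl group and N8 carries H8, inside a five-membered ring that also holds a second nitrogen. On the right, O4 carries the former H7 and N8 bears no hydrogen. O4-H7 and H8-O7 form, while N8-H8 and H7-O7 break. A piperazine ring stands on the benzo ring, and a chain of four methylene groups links it to the naphthamide.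

Do those outlying groups have to be reckoned with? The forecaster judged that they would have only a small electronic effect, so the parent ring should govern the outcome.

What, then, could fix the height of the barrier? The forecaster took related shifts in amides with one water as its yardstick. It argued that the extra stabilisation of the urea should push this barrier slightly above theirs.

And what could fix the lengths around H8? The forecaster reasoned that the carbonyl oxygen was the basic site and that N8-H8 was the acidic bond. It expected the product side to be uphill, and it thought the transition state should be late. It expected N8-H8 to be stretched beyond a normal nitrogen-hydrogen bond, and it expected H8 to sit somewhat nearer to O7 than to N8. The forecaster argued that a forming oxygen-hydrogen bond should be inherently shorter.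

Each of these claims needs a number behind it.

The neural network potential OrbMol v2 supplied the geometries and energies. The potential approximates ωB97M-V with def2-TZVPD. Every electronic energy holds a correction from a small network trained on similar steps at the potential's target DFT level. Barriers count from the partners' complex, as gas-phase electronic energy.

How high is the saddle point, then? The calculated step carries a barrier of 20.1 kcal/mol. The blind forecast of 24.0 kcal/mol for the barrier turned out 3.9 kcal/mol too high. Just one starting arrangement and conformer of the partners was followed.

What happens to H7, the proton bound for O4? The optimised reactant has an H7-O7 distance of 0.97 Å at the reactant end, and the saddle point has H7-O7 at 1.19 Å in the transition structure. On its other side the saddle point shows an O4-H7 length of 1.26 Å at the saddle, and the product has an O4-H7 length of 0.99 Å in the path's last minimum.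

Lengths alone leave open how much of each bond is present. GFN2-xTB gave the Wiberg bond orders. For H7 the saddle point has a bond order of 0.37 for O4-H7 at the transition state beside a bond order of 0.47 for H7-O7. For H8 the same structure has a bond order of 0.37 for N8-H8 beside a bond order of 0.50 for H8-O7. Around C1 it shows a bond order of 1.35 for C1-N8 and a bond order of 1.31 for C1-O4.

What remains to be asked is where H8 stands. The reactant has an N8-H8 separation of 1.01 Å at the reactant end, and the saddle point has an N8-H8 distance of 1.32 Å in the transition structure. The forecast of 1.32 Å for N8-H8 came out right to the printed digit.

On the far side of H8, the product has H8-O7 measuring 0.98 Å at the path's end, and the saddle point has H8-O7 at 1.18 Å at the transition state. The guess of 1.22 Å for H8-O7 came out 0.04 Å too long. Zero-point energy is not part of the electronic energies, and a hydrogen moves in this step.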